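Two bonds have to be made in `CC/[CH:6]=[N+:2](/C)[O-:7].C/[CH:9]=[CH:8]/OC(F)(F)F>>CC[C@@H:6]1[N:2](C)[O:7][C@@H:9](C)[C@@H:8]1OC(F)(F)F`: C6-C8 and O7-C9. C6-N2 drops to a single bond, and C8-C9 drops to a single bond. On the product side C6, N2, O7, C9 and C8 stand in a ring of five atoms, with the ethyl group on C6, a methyl group each on N2 and C9, and the trifluoromethoxy group on C8. As drawn, from left to right, this step is a 1,3-dipolar cycloaddition of a nitrone to an alkene.

On which structures do the energies of this step rest? The saddle point and the minima on both sides were optimised at B3LYP-D3(BJ)/def2-SVP. At that saddle point the reacting atoms form a ring of five atoms, and the arrangement is endo, with the methyl group on C9 as the reference group. Every other level in this text is a single point on those same geometries.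

How high is the saddle point at the level of its own geometry? Here the level is B3LYP-D3(BJ)/def2-SVP in the gas phase, energies are told in electronic energy and a barrier is measured from the separated molecules, save where something else is named. From the two separate molecules up to the saddle point, the calculation finds a barrier that comes to 12.2 kcal/mol above the separated molecules, in electronic energy at B3LYP-D3(BJ)/def2-SVP in the gas phase.

What do the other levels give on those structures? With the basis set exchanged, single points on those geometries yield a barrier that comes to 12.0 kcal/mol above the separated molecules, in electronic energy at B3LYP-D3(BJ)/6-31G(d)//B3LYP-D3(BJ)/def2-SVP in the gas phase. With another functional and another basis set, single points on the same geometries yield a barrier that comes to 17.6 kcal/mol above the separated molecules, in electronic energy at ωB97X-D/6-311+G(d,p)//B3LYP-D3(BJ)/def2-SVP in the gas phase.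

What becomes of the energy of the whole step, from the starting molecules to the product? The level of the geometry itself has a reaction energy of -31.2 kcal/mol between the separate, relaxed molecules of the two sides, in electronic energy at B3LYP-D3(BJ)/def2-SVP in the gas phase. Single points with the exchanged basis set on those geometries yield a reaction energy of -33.4 kcal/mol between the separate, relaxed molecules of the two sides, in electronic energy at B3LYP-D3(BJ)/6-31G(d)//B3LYP-D3(BJ)/def2-SVP in the gas phase. The remaining single points on the same geometries come out with a reaction energy of -33.2 kcal/mol between the separate, relaxed molecules of the two sides, in electronic energy at ωB97X-D/6-311+G(d,p)//B3LYP-D3(BJ)/def2-SVP in the gas phase.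

How far does each barrier stand from the one at the level of the geometry? For the exchanged basis set, in electronic energy in the gas phase, the change from B3LYP-D3(BJ)/def2-SVP to B3LYP-D3(BJ)/6-31G(d)//B3LYP-D3(BJ)/def2-SVP moves the barrier, counted from the separated molecules, by 0.2 kcal/mol: the two values count as about the same. For the remaining level, in electronic energy in the gas phase, the change from B3LYP-D3(BJ)/def2-SVP to ωB97X-D/6-311+G(d,p)//B3LYP-D3(BJ)/def2-SVP raises the barrier, counted from the separated molecules, by 5.4 kcal/mol.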